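`CN(C)C(=O)[C:2]1=[CH:8][C@@H:6](C)[O:3]1>>CN(C)C(=O)[C:2](/[CH:8]=[CH:6]/C)=[O:3]`

`C[C@H:6]1[CH:8]=[C:2]([N+](=O)[O-])[O:3]1>>C/[CH:6]=[CH:8]/[C:2]([N+](=O)[O-])=[O:3]`

One class holds both reactions shown: taken from left to right as drawn, either one is a four-electron ring opening of a 2H-oxete.

The dimethylcarbamoyl member and the nitro member have the same reacting core. On the left-hand side of each stands a four-membered ring of three carbons and one oxygen, with one carbon-carbon double bond in the ring and a methyl group on its saturated carbon. In the labels of both reactions, C2 is double-bonded to C8, C8 is bonded to C6, C6 to O3 and O3 to C2, and the methyl group is on C6. On the right-hand side of each stands an open chain with the sequence methyl group, C6, C8, C2, and O3 is a terminal oxygen on C2. The O3-C6 bond breaks. O3-C2 rises to a double bond. C8-C6 rises to a double bond. C2-C8 drops to a single bond. The one group that is changed stands on C2: a dimethylcarbamoyl group, bonded through its carbonyl carbon, in the dimethylcarbamoyl member, and a nitro group, bonded through nitrogen, in the nitro member. On both sides of each reaction this group sits on C2, itself an atom whose bonds change, next to O3 and C8 and two bonds from C6.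

Both reaction energies are defined alike: the difference between the reactant and the product, each at its lowest located minimum, with the left-hand side subtracted; the reaction energies compared are electronic ones, from the single level B3LYP-D3(BJ)/def2-SVP; the structures of reactants and products were optimised once, in the gas phase, and both media use them; lower means more negative or less positive, and a lower member is named only where the two differ by more than 1.0 kcal/mol. The dimethylcarbamoyl member's reaction energy in the gas phase amounts to -27.5 kcal/mol, the nitro member's to -34.7 kcal/mol, so that the nitro member lies 7.2 kcal/mol lower. The dimethylcarbamoyl member has a reaction energy of -27.7 kcal/mol in a conductor-like polarizable continuum model of toluene, the nitro member one of -34.8 kcal/mol; the nitro member's reaction energy is the lower of the two, by 7.1 kcal/mol. Subtracting the dimethylcarbamoyl member's reaction energy from the nitro member's gives the energy of a formal exchange: the nitro member's reaction forwards, the dimethylcarbamoyl member's backwards. The shifts from the gas phase to the conductor-like model of toluene are -0.2 kcal/mol (the dimethylcarbamoyl member) and -0.1 kcal/mol (the nitro member); that takes the difference from -7.2 kcal/mol to -7.1 kcal/mol: a change of 0.1 kcal/mol. The count for this class covers 368 pairs built from 264 reactions: a reaction energy shifts by 0.5 kcal/mol in the median, a difference by 0.3 kcal/mol (sizes only); eight in ten differences change by 0.6 kcal/mol at most; ranking is possible in the gas phase for 303 pairs: in the conductor-like model of toluene the ranking comes out the same in 295, opposite in none, too close to call in 8; this pair was itself counted. For a pair of the class that was not counted, estimate the difference in the conductor-like model of toluene by the one in the gas phase; eight times out of ten the two lie within 0.6 kcal/mol; in 295 of the 303 ranked pairs the lower member stays the same; for a single reaction energy the median shift is 0.5 kcal/mol, above the difference's 0.3 kcal/mol yet under two times that; the 0.6 kcal/mol reflects how the differences scatter, not how accurate the continuum model is. Held against that rule, this pair's difference changes by 0.1 kcal/mol, within the rule's 0.6 kcal/mol; the ranking is the same both times: the nitro member lies lower in the gas phase and in the conductor-like model of toluene.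

How often such an estimate holds was counted on some computed cases of the class; for further cases it may hold less often.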